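Notes to self on one step, as drawn: `O=[c:5]1[o:2][n:3][c:8]([CH2:6]CCc2ccccc2)[o:9]1>>O=[C:5]=[O:2].c1ccc(CC[CH2:6][N:3]=[C:8]=[O:9])cc1`. C8 carries a three-carbon chain with a phenyl group at its other end, and C6 is the methylene carbon of that chain bonded to C8. Two further methylene carbons stand between C6 and the phenyl group, and they carry no labels. On its other side C8 has N3 and O9, both ring atoms. N3 is bonded to O2, so nitrogen and oxygen are direct neighbours in the ring. C5 is the carbonyl carbon, bonded to O2 and O9 and carrying an oxygen outside the ring. Going round, the ring reads C5, O2, N3, C8, O9: five atoms, with a carbon-nitrogen double bond in it.

Now the right-hand side. It has two molecules. The small one is carbon dioxide, and its atoms are C5, O2 and that outside oxygen. The other is an isocyanate: N3, C8 and O9 form a row joined by double bonds, and the chain hangs on N3. The thing to keep hold of is C6: it is bonded to C8 on the left and to N3 on the right. So C6-C8 breaks and C6-N3 forms, and the chain ends up on the nitrogen, with C8 left bearing only N3 and O9. Freeing carbon dioxide from the ring takes two further cuts: N3-O2 breaks and C5-O9 breaks. That makes one bond formed and three broken. Two ring single bonds are left over: C8-O9 rises to a double bond, and O2-C5 rises to a double bond. The carbon-nitrogen double bond is drawn on both sides, so it needs no entry in the count.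

Energies are electronic, at B3LYP-D3(BJ)/def2-SVP; the barrier is counted from the minimum at the reactant end of the path; each number in a solvent rests on single points at the gas-phase geometries and is set against the gas phase; 0.5 kcal/mol or less counts as about the same. The calculation gives this step a barrier of 38.7 kcal/mol in the gas phase. The phenyl group stays off the list of changing bonds. The conductor-like model raises the barrier by 0.9 kcal/mol in acetonitrile and raises it by 0.5 kcal/mol in toluene: the second counts as about the same as in the gas phase. SMD raises the barrier by 1.2 kcal/mol in acetonitrile and raises it by 0.7 kcal/mol in toluene. For each solvent the two continuum models, the conductor-like one and SMD, give barriers within 0.5 kcal/mol of each other. The charges are IAO charges. The labelled atoms are the ring atoms C5, O2, N3, C8 and O9 of the drawn reactant and the chain carbon C6; at them C6-N3 forms, C6-C8 breaks, N3-O2 breaks, C5-O9 breaks, C8-O9 rises to a double bond and O2-C5 rises to a double bond. Signs aside, the labelled atoms bear 0.35 e more charge at the transition state than at the reactant end of the path. Take 100 steps computed alike whose labelled atoms bear over 0.10 e more charge, signs aside, at the transition state: acetonitrile in the conductor-like model lowers the barrier in 62 of them, leaves it about the same in 21 and raises it in 17; this step is among the 17 with the higher barrier; in SMD acetonitrile raises this step's barrier.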